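Which bonds must be made and broken in `C[C:9](C)([CH2:7]C(F)(F)F)[N+:2](=[O:4])[O-:8]>>C[C:9](C)=[CH:7]C(F)(F)F.[N:2](=[O:4])[OH:8]`, and what barrier does the step carry?

The step drawn here, read from left to right, is a five-centre loss of nitrous acid from a nitroalkane.

H7-O8 forms, while H7-C7 and C9-N2 both break. The reactant `C[C:9](C)([CH2:7]C(F)(F)F)[N+:2](=[O:4])[O-:8]` is one neutral molecule, a nitroalkane. C9 carries two methyl groups, the nitrogen N2 and C7, and it bears no hydrogen. C7 is a methylene carbon: it carries H7, a second hydrogen and the trifluoromethyl group. N2 has a formal positive charge and two oxygens, O4 drawn with a double bond and O8 drawn with a single bond and a formal negative charge. H7 and O8 are linked through the chain of C7, C9 and N2, so the hydrogen lost from C7 ends up on an oxygen of the group lost from C9. Two molecules result. In the alkene `C[C:9](C)=[CH:7]C(F)(F)F`, C7-C9 rises to a double bond; C7 now bears one hydrogen and the trifluoromethyl group, and C9 bears the two methyl groups. In `[O:4]=[N:2][OH:8]`, N2 has no bond to carbon and no formal charge, and O8 bears the former H7.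

Counted from the reactant at its lowest located minimum: electronic energies, gas phase, geometries from B3LYP-D3(BJ)/def2-SVP throughout.

This step's barrier is 41.1 kcal/mol at B3LYP-D3(BJ)/def2-SVP and 39.5 kcal/mol at B3LYP-D3(BJ)/def2-TZVP: it moves by -1.6 kcal/mol.

Over 94 steps of the class, computed alike, that change has a median of -1.6 kcal/mol; its middle eight tenths run from -2.5 kcal/mol to -0.7 kcal/mol: this step lies inside that span.

The class's median added to the barrier at B3LYP-D3(BJ)/def2-SVP estimates the barrier at B3LYP-D3(BJ)/def2-TZVP for a next step computed alike, 0.9 kcal/mol being the allowance: in the class itself that held for eight of ten or more of the steps.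

Taken as it is, this step's barrier at B3LYP-D3(BJ)/def2-SVP misses the one at B3LYP-D3(BJ)/def2-TZVP by 1.6 kcal/mol; counting the median in, the sum is 39.5 kcal/mol, the distance 0.0 kcal/mol: within the allowance.

This step does not belong to the 94 steps counted.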